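Let us put the step on the board: `C(=O)([C@@H](N)[C@@H](C)O)N[C:5](CC(=O)O)O.COC(=O)[CH:7]=[CH2:6]>>C(O)(C[C@@:5](NC(=O)[C@@H](N)[C@H](O)C)([CH2:6][CH:7]C(=O)OC)O)=O`. We read the groups off the drawing. C5 carries a hydroxyl group, the amide nitrogen and a methylene group that holds the carboxylic acid, and it has three bonds as drawn. C6 is the methylene terminus of the alkene in the methyl acrylate. C7 is its neighbour and bears the ester group.

As drawn, the step is an addition of a carbon radical to an alkene bearing an acceptor group.

Now the bookkeeping. One bond forms, C5-C6. As drawn, the new bond goes to C6 and not to C7. C6-C7 turns into a single bond. In the product, C5 has four bonds and a defined configuration, and C7 is the carbon with the open valence, right beside the ester group.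

That leaves us with questions the drawing cannot answer. How far apart do C5 and C6 stand at the transition state? How much of the change in C6-C7 shows up there? And what does the step cost?

Take the forming bond. The optimised transition state has C5-C6 at 2.29 Å in the transition state. Next to that number we write a C5-C6 distance of 1.56 Å at the product end.

Then we turn to the alkene carbons. Across the three structures we find C6-C7 measuring 1.32 Å at the path's start, a C6-C7 distance of 1.36 Å in the transition structure and a C6-C7 distance of 1.48 Å at the product end.

So how high is the climb, and where does the step finish? For these energies, numbers mean gas-phase free energy (low modes after Grimme, 298 K, 1 atm), measured from the complex of the two partners. Both geometries and energies rest on a neural network potential, OrbMol v2.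

For the climb, the calculation yields a barrier of 3.3 kcal/mol. For the step as a whole, we write down a reaction energy of -15.0 kcal/mol, from the first minimum to the last. One arrangement and conformer of the partners was followed, and a lower one is not ruled out. The potential was built to copy ωB97M-V with def2-TZVPD.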